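`[CH:9]#[N+:8][NH-:4].CC[C:3](C(=O)OC)=[CH2:5]`

What actually happens to the atoms in this reaction, and what barrier goes with it?

Let us begin with the ring of atoms in which the bonds change: at the saddle point the reacting atoms C9, N8, N4, C5 and C3 form a ring of five atoms, with the ester carbonyl group s-cis to the C3-C5 double bond, and they belong to the two molecules of this reaction: `[CH:9]#[N+:8][NH-:4].CC[C:3](C(=O)OC)=[CH2:5]>>CC[C@@:3]1(C(=O)OC)[CH:9]=[N:8][NH:4][CH2:5]1`. As drawn, from left to right, this step is a 1,3-dipolar cycloaddition of a nitrile imine to an alkene.

The nitrile imine `[CH:9]#[N+:8][NH-:4]` supplies three of those atoms, the chain C9, N8, N4. C9 carries one hydrogen and is triply bonded to N8. N8 carries a formal positive charge and is bonded to N4. N4 carries a formal negative charge and one hydrogen.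

The alkene `[CH2:5]=[C:3](CC)C(=O)OC` supplies the other two atoms, C3 and C5, joined by a double bond. C5 is a methylene end with two hydrogens. C3 carries no hydrogen; its two substituents are an ethyl group and a methyl ester group, the carbonyl carbon of the ester being bonded directly to C3.

Two bonds form. C9-C3 joins the carbon end of the nitrile imine to the substituted carbon of the alkene, and N4-C5 joins the nitrogen end of the nitrile imine to the methylene end. C3-C5 drops to a single bond. C9-N8, drawn triple in the nitrile imine, is drawn double in the product.

The product `CC[C@@:3]1(C(=O)OC)[CH:9]=[N:8][NH:4][CH2:5]1` holds a new ring, with no formal charge on N8 or N4. C3 is now a stereocentre as drawn, bearing the ethyl group, the ester group, C9 and C5.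

In this class two molecules meet at the saddle point; level, geometries and harmonic frequencies: B3LYP-D3(BJ)/def2-SVP; ideal gases, 298.15 K, 1 atm each; barriers count from the separated molecules. Added here are the changes in zero-point energy and thermal enthalpy and the entropy term, which is minus the temperature times the change in entropy. A correction of +13.5 kcal/mol leads from 2.2 kcal/mol in electronic energy to 15.7 kcal/mol in free energy. The entropy term alone comes to +12.8 kcal/mol: at the saddle point two molecules move as one unit, and free motion has turned into vibration. Four in five of 176 counted reactions of the class show a correction from +12.5 kcal/mol to +14.3 kcal/mol, median +13.2 kcal/mol; here it lies inside that range. What to try on a further reaction of the class: add 13.2 kcal/mol, allow a margin of 1.1 kcal/mol; at least four cases in five stayed inside that. This reaction's own sum, 15.4 kcal/mol, misses the computed 15.7 kcal/mol by 0.3 kcal/mol: inside the margin.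

How often such an estimate holds was counted on some computed cases of the class; for further cases it may hold less often.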